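The bonds that have to be made and broken here all lie among the four labelled carbons of `FC(F)[C:4]1=[CH:8][CH2:9][CH2:6]1>>FC(F)[C:4]([CH:8]=[CH2:9])=[CH2:6]`. C9-C6 breaks. C9-C8 rises to a double bond, C4-C6 rises to a double bond, and C8-C4 drops to a single bond. One bond is lost outright, and the other three changes concern atoms that are already joined to each other.

Start with the reactant. In `FC(F)[C:4]1=[CH:8][CH2:9][CH2:6]1` the carbons form a four-membered ring, running C4, C8, C9, C6 and back to C4, with the double bond between C4 and C8. C4 carries the difluoromethyl group outside the ring and has no hydrogen of its own. C8 bears one hydrogen, and C9 and C6 are methylene carbons lying next to each other, bonded by the one link that is to be cut.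

Cutting C9-C6 opens the ring into a chain of four carbons, running C6, C4, C8, C9. Each methylene carbon now has a single carbon neighbour, and each takes up a double bond to it: C9 to C8 and C6 to C4. The link between C8 and C4 stays in place as the single bond of the chain. The product, `[CH2:9]=[CH:8][C:4](=[CH2:6])C(F)F`, is thus a diene with a methylene group at each end, and the difluoromethyl group stands on C4, an inner carbon of the chain.

The atom count is the same on both sides of the arrow, one molecule going over into one isomer. C8 bears one hydrogen in both structures, C9 and C6 bear two each, and the carbon and the two fluorines of the difluoromethyl group carry no labels. What remains to be asked is how high the saddle point between these two structures lies.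

Energies are electronic, at B3LYP-D3(BJ)/def2-SVP; the barrier is counted from the minimum at the reactant end of the path; each number in a solvent rests on single points at the gas-phase geometries and is set against the gas phase; 0.5 kcal/mol or less counts as about the same. For the opening of this ring, the calculation finds a barrier of 36.0 kcal/mol in the gas phase. In acetonitrile the conductor-like model lowers the barrier by 0.4 kcal/mol and SMD raises it by 0.5 kcal/mol: both count as about the same as in the gas phase. In toluene the conductor-like model lowers the barrier by 0.2 kcal/mol and SMD raises it by 0.9 kcal/mol: the first counts as about the same as in the gas phase. Acetonitrile and toluene leave the barrier about where the other does, 0.2 kcal/mol apart, both in the conductor-like model. Charges are IAO charges. The labelled atoms are the ring carbons C4, C8, C9 and C6 of the reactant as drawn: C9-C6 breaks, C9-C8 rises to a double bond, C4-C6 rises to a double bond, and C8-C4 drops to a single bond. Signs aside, the labelled atoms bear about as much charge at the transition state as at the reactant end of the path. In every 100 steps computed alike whose labelled atoms bear about as much charge, signs aside, at the transition state, acetonitrile in the conductor-like model lowers the barrier in 51, raises it in 16 and leaves it about the same in 33: this step belongs to the 33 with about the same barrier; in SMD acetonitrile leaves this step's barrier about the same.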